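How high is the barrier for this ring to give up its sulfur, and how far does that number differ from level to level?

Let us read the bonds off the labelled step: `CO[C:3]1=[C:6](F)[CH2:5][S:7](=O)(=O)[CH2:8]1>>CO[C:3]([C:6](F)=[CH2:5])=[CH2:8].O=[S:7]=O`. The bonds C5-S7 and C8-S7 have to break, and S7 leaves with its two oxygens. C5-C6 rises to a double bond and C3-C8 rises to a double bond, and C6-C3 drops to a single bond. That leaves the chain of C5, C6, C3 and C8 as the diene, with the methoxy group still on C3 and the fluorine still on C6. The ring as drawn has five atoms, namely C3, C6, C5, S7 and C8, and no pair of atoms gains a bond that it lacked.

The step drawn here, read from left to right, is a cheletropic loss of sulfur dioxide from a 3-sulfolene to a diene.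

The saddle point and the minima on both sides were optimised at B3LYP-D3(BJ)/def2-SVP, and every other level here is a single point on those geometries. So three questions are open. What barrier does each level give on those structures? What reaction energy does each level give? And how far does each barrier stand from the one at the level of the optimisation?

Before the first number, one convention: unless something else is named, an energy here is an electronic energy at B3LYP-D3(BJ)/def2-SVP in the gas phase, and a barrier is counted from the reactant at its lowest located minimum. The reactant faces a barrier in electronic energy above the reactant at its lowest located minimum at B3LYP-D3(BJ)/def2-SVP in the gas phase that comes to 19.5 kcal/mol. Next in line stands a barrier in electronic energy above the reactant at its lowest located minimum at B3LYP/def2-SVP//B3LYP-D3(BJ)/def2-SVP in the gas phase that comes to 19.5 kcal/mol. Then comes a barrier in electronic energy above the reactant at its lowest located minimum at B3LYP/6-31G(d)//B3LYP-D3(BJ)/def2-SVP in the gas phase that comes to 21.9 kcal/mol. A further single point yields a barrier in electronic energy above the reactant at its lowest located minimum at B3LYP-D3(BJ)/def2-TZVP//B3LYP-D3(BJ)/def2-SVP in the gas phase that comes to 24.0 kcal/mol. Moving on, the calculation has a barrier in electronic energy above the reactant at its lowest located minimum at PBE0-D3(BJ)/def2-SVP//B3LYP-D3(BJ)/def2-SVP in the gas phase that comes to 25.7 kcal/mol. The set closes with a barrier in electronic energy above the reactant at its lowest located minimum at M06-2X/def2-TZVP//B3LYP-D3(BJ)/def2-SVP in the gas phase that comes to 30.7 kcal/mol.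

Now the two sides of the step, the ring on the left and the diene with sulfur dioxide on the right. The step carries a -0.6 kcal/mol reaction energy in electronic energy between the separate, relaxed molecules of the two sides at B3LYP-D3(BJ)/def2-SVP in the gas phase. Beside it stands a -7.0 kcal/mol reaction energy in electronic energy between the separate, relaxed molecules of the two sides at B3LYP/def2-SVP//B3LYP-D3(BJ)/def2-SVP in the gas phase. Then comes a -2.1 kcal/mol reaction energy in electronic energy between the separate, relaxed molecules of the two sides at B3LYP/6-31G(d)//B3LYP-D3(BJ)/def2-SVP in the gas phase. The next single point yields a 5.6 kcal/mol reaction energy in electronic energy between the separate, relaxed molecules of the two sides at B3LYP-D3(BJ)/def2-TZVP//B3LYP-D3(BJ)/def2-SVP in the gas phase. After that stands a 10.7 kcal/mol reaction energy in electronic energy between the separate, relaxed molecules of the two sides at PBE0-D3(BJ)/def2-SVP//B3LYP-D3(BJ)/def2-SVP in the gas phase. The set closes with an 8.6 kcal/mol reaction energy in electronic energy between the separate, relaxed molecules of the two sides at M06-2X/def2-TZVP//B3LYP-D3(BJ)/def2-SVP in the gas phase.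

That brings us to the third question, the shifts, taken in the same order. In electronic energy in the gas phase, the change from B3LYP-D3(BJ)/def2-SVP to B3LYP/def2-SVP//B3LYP-D3(BJ)/def2-SVP moves the barrier, counted from the reactant at its lowest located minimum, by 0.0 kcal/mol, which counts as about the same. Next, in electronic energy in the gas phase, the change from B3LYP-D3(BJ)/def2-SVP to B3LYP/6-31G(d)//B3LYP-D3(BJ)/def2-SVP raises the barrier, counted from the reactant at its lowest located minimum, by 2.4 kcal/mol. Then, in electronic energy in the gas phase, the change from B3LYP-D3(BJ)/def2-SVP to B3LYP-D3(BJ)/def2-TZVP//B3LYP-D3(BJ)/def2-SVP raises the barrier, counted from the reactant at its lowest located minimum, by 4.5 kcal/mol. The next shift is this: in electronic energy in the gas phase, the change from B3LYP-D3(BJ)/def2-SVP to PBE0-D3(BJ)/def2-SVP//B3LYP-D3(BJ)/def2-SVP raises the barrier, counted from the reactant at its lowest located minimum, by 6.2 kcal/mol. Finally, in electronic energy in the gas phase, the change from B3LYP-D3(BJ)/def2-SVP to M06-2X/def2-TZVP//B3LYP-D3(BJ)/def2-SVP raises the barrier, counted from the reactant at its lowest located minimum, by 11.2 kcal/mol.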